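Student: How high is the barrier for `O=C1CC[N+:3](=[CH2:7])[N-:4]1.CC(C)OC[C:5]#[CH:2]>>CC(C)OC[C:5]1=[CH:2][CH2:7][N:3]2CCC(=O)[N:4]21`, and what does its transition state look like?

Tutor: The forecaster's first thought on seeing the structures was that the methylene end C7, with no substituent on it, should be the more reactive end of its three-atom unit. As drawn, from left to right, this step is a 1,3-dipolar cycloaddition of an azomethine imine to an alkyne. Partner A is `[CH2:7]=[N+:3]1CCC(=O)[N-:4]1`, which bears N3, N4 and C7, and partner B is `[CH:2]#[C:5]COC(C)C`, which bears C2 and C5.

Read the drawn structures with me. Partner A is built on a five-membered ring that holds two adjacent nitrogens, a carbonyl group and two methylene groups. N3 carries the formal plus charge and a double bond to C7, which stands outside the ring. N4 carries the formal minus charge and is bonded to the carbonyl carbon. In partner B, C2 is the terminal carbon of the triple bond, and C5 carries a methylene group that leads through an ether oxygen to an isopropyl group. The two bonds that form are C7-C2 and N4-C5, so C7, N3, N4, C5 and C2 close a new ring. C7-N3 drops to a single bond, and the drawn product has a double bond between C2 and C5. That product holds two five-membered rings that share one nitrogen-nitrogen bond.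

Now back to the forecast. N4 was thought to be less eager to bond, because its lone pair should be partly delocalised into the carbonyl group. The forecaster reasoned that C2 would be the open end of the alkyne, while C5 would carry the ether-bearing methylene group. From these points the forecaster concluded that C7-C2 would be clearly further advanced than N4-C5 at the transition state. It expected a length for each bond, with C7-C2 the shorter of the two.

The forecaster reasoned that the barrier would come from the loss of conjugation in partner A and the bending of the alkyne, offset by the early build-up of the two new bonds. The forecaster thought that the ether oxygen would polarise the alkyne slightly and would lower the barrier a little. The forecaster reasoned that the step would release much energy with its forming bonds still long. It concluded that there would be enough bond development to call the transition state central.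

Now let us turn to the calculation. Unless something else is named, barriers are counted from the complex of the two partners and given in enthalpy, in the gas phase, at ωB97M-V/def2-TZVP//B3LYP-D3(BJ)/def2-SVP. Start with the shapes that the two molecules must take on. The electronic distortion energy of partner A at B3LYP-D3(BJ)/def2-SVP in the gas phase, 11.9 kcal/mol, and that of partner B, 12.2 kcal/mol, are about the same. The partners then meet, and next comes an electronic interaction energy of -21.6 kcal/mol between the two distorted partners at the transition state at B3LYP-D3(BJ)/def2-SVP in the gas phase. The 11.9 kcal/mol of electronic energy to distort partner A, the 12.2 kcal/mol of electronic energy to distort partner B and the electronic interaction energy of -21.6 kcal/mol between them add up to the barrier of 2.5 kcal/mol in electronic energy above the separated molecules at B3LYP-D3(BJ)/def2-SVP in the gas phase. Your barrier is a barrier of 14.8 kcal/mol above the complex of the two partners, in enthalpy at ωB97M-V/def2-TZVP//B3LYP-D3(BJ)/def2-SVP in the gas phase. The blind forecast of 17.0 kcal/mol for the barrier in enthalpy above the complex of the two partners at ωB97M-V/def2-TZVP//B3LYP-D3(BJ)/def2-SVP in the gas phase lies 2.2 kcal/mol over the calculated value. Over the whole path the calculation finds a reaction energy of -49.6 kcal/mol between the minima at the two ends of the path, in enthalpy at ωB97M-V/def2-TZVP//B3LYP-D3(BJ)/def2-SVP in the gas phase.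

Now for the geometry you asked about. The optimised saddle point has C7-C2 measuring 2.13 Å at the transition state. The forecast of 2.20 Å for C7-C2 is 0.07 Å longer than the calculated value and counts as a hit. The same structure has N4-C5 measuring 2.46 Å. The forecast of 2.35 Å for N4-C5 is 0.11 Å shorter than the calculated value and counts as a hit. The finished ring has C7-C2 measuring 1.51 Å at the product end of the path and N4-C5 measuring 1.40 Å.

That leaves the look of the transition state, and for this we need bond orders. By bond order is meant the Wiberg bond order in the IAO basis, by charge the IAO charge, at B3LYP-D3(BJ)/def2-SVP. The new bonds appear as C7-C2 with a bond order of 0.37 at the transition state and N4-C5 with a bond order of 0.19. The two bonds already present in the partners show C7-N3 with a bond order of 1.39 and C2-C5 with a bond order of 2.51. Along the path the bonds change in one stage, and along the path C7-C2 changes before N4-C5. C7-C2 has made 36% of its change in bond order at the transition state, and N4-C5 has made 18% of its change in bond order. The two forming bonds have made 27% of their change in bond order on average. The blind forecast that the transition state would be central does not hold: the transition state is early.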